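`CC(C)(C)[C@@H:9]1[CH:8]=[CH:2][CH2:3][S:5]1(=O)=O`

You have two bonds to break, C9-S5 and C3-S5, in `CC(C)(C)[C@@H:9]1[CH:8]=[CH:2][CH2:3][S:5]1(=O)=O>>CC(C)(C)/[CH:9]=[CH:8]/[CH:2]=[CH2:3].O=[S:5]=O`. As drawn, from left to right, this step is a cheletropic loss of sulfur dioxide from a 3-sulfolene to a diene. What is the reactant? It is a five-membered ring of S5, C9, C8, C2 and C3, with two oxygens double-bonded to S5 and a double bond between C8 and C2. Which atoms carry what? C9 bears a tert-butyl group and one hydrogen, and as drawn it is a stereocentre. C3 is a methylene joined to S5 and C2. Now the product side. You get two separate molecules: the open-chain diene `[CH2:3]=[CH:2]/[CH:8]=[CH:9]/C(C)(C)C` and sulfur dioxide `O=[S:5]=O`. Sulfur dioxide is S5 with its two oxygens, bonded to no carbon. What is new in the diene? No two atoms that were apart become bonded. C9-C8 rises to a double bond, C2-C3 rises to a double bond, and C8-C2 drops to a single bond. C3 is now the terminal methylene of the diene, and the tert-butyl group stands at the other end, on C9, which is a stereocentre no longer. Across C9-C8 the tert-butyl group and C2 stand trans, as drawn. The comparison is of electronic energies in the gas phase; each reaction energy is taken between the separate, relaxed molecules of the two sides; the two levels differ in how the energy is computed, not in the structures: the geometries are those of B3LYP-D3(BJ)/def2-SVP. The reaction energy of this step is 8.7 kcal/mol at B3LYP-D3(BJ)/def2-SVP, 16.0 kcal/mol at ωB97M-V/def2-TZVP: a shift of +7.3 kcal/mol. In this class, with 493 steps counted, shifts run from +7.6 kcal/mol to +10.1 kcal/mol in eight cases of ten, with a median of +8.8 kcal/mol; among those counted, this step lies under that span. As to a further step of the class, the reaction energy at ωB97M-V/def2-TZVP is estimated as the one at B3LYP-D3(BJ)/def2-SVP plus 8.8 kcal/mol, usually to within 1.3 kcal/mol, that span's farthest reach from its median; what the margin covers is the shift's spread among the counted steps, not the error of either level. On this step: 8.7 kcal/mol plus 8.8 kcal/mol gives 17.5 kcal/mol; the value computed at ωB97M-V/def2-TZVP is 16.0 kcal/mol, 1.5 kcal/mol away, outside the margin.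

How often such an estimate holds was counted on some computed cases of the class; for further cases it may hold less often.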